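`Cc1nc([N+](=O)[O-])cn1C[C:1](CNc1cccc(Cl)c1)=[O:7].[IrH+:5]<-1<-2<-3<-4<-5([O:6]CC[NH:4]5C)<-[c]5([c]4([c]3(C)[c-]2([c]15C)C)C)C`

You asked what becomes of this ketone. Its C1 bears O7 and sits between methylene groups: one leads to a ring nitrogen of a methyl nitro imidazole, the other to an amine nitrogen carrying a chlorophenyl ring. Here it meets an iridium hydride complex: `Cc1nc([N+](=O)[O-])cn1C[C:1](CNc1cccc(Cl)c1)=[O:7].[IrH+:5]<-1<-2<-3<-4<-5([O:6]CC[NH:4]5C)<-[c]5([c]4([c]3(C)[c-]2([c]15C)C)C)C>>Cc1nc([N+](=O)[O-])cn1C[C@H:1](CNc1cccc(Cl)c1)[OH:7].[Ir+:5]<-1<-2<-3<-45(<-[c]6(C)[c]1(C)[c-]2(C)[c]4(C)[c]63C)[N:4](CC[O:6]5)C`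

The neural network potential OrbMol v2 produced both energies and geometries. In the starting complex Ir5 carries pentamethylcyclopentadienyl and an amino alkoxide. That metal also bears H5, while H4 sits on N4, the amine nitrogen of the chelate, which carries a methyl group. An ethylene bridge joins N4 to O6. The whole is neutral, as the charges drawn on the metal and on its ring cancel. At the start and at the end the two drawn molecules form one complex.

As drawn, the step is a transfer of two hydrogens, one from iridium and one from nitrogen, to a carbonyl group. As the drawing has it, C1-H5 and O7-H4 form, and Ir5-H5 and N4-H4 break. The product side of the drawing has an alcohol at C1 and an iridium amido complex, with N4 bonded directly to Ir5 and carrying only carbon besides.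

The drawing leaves several things open. At the top, has H5 left Ir5 further than H4 has left N4? What becomes of the O7-C1 link along the way? Do the hydrogens travel in line between their atoms? How does the chelate hold the metal throughout? How tall is the climb, and where does the end lie?

Begin with the departing hydrogens. Ir5-H5 is 1.60 Å at the outset and 1.94 Å at the top. N4-H4 goes from 1.02 Å at the outset to 1.07 Å at the top. On the receiving side, C1-H5 is 1.24 Å at the top and 1.10 Å at the finish. At the finish O7-H4 measures 0.99 Å, and the saddle-point length of O7-H4 is left out, as the method fixes it less well. O7-C1 is 1.20 Å at the outset, 1.30 Å at the top and 1.40 Å at the finish. The angle Ir5-H5-C1 measures 153° at the top, and the angle N4-H4-O7 measures 163° at the top. Turning to the chelate, Ir5-N4 is 2.13 Å at the top, against 2.17 Å at the outset and 1.97 Å at the finish. At the top Ir5-O6 stands at 2.00 Å; it is 2.05 Å at the outset and 1.96 Å at the finish.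

Now the energies. OrbMol v2 approximates ωB97M-V/def2-TZVPD; a small network taught at this level on like steps corrected the electronic energies. Zero-point energy is left out of the electronic energies, while a hydrogen moves in this step. Barriers are counted from the first minimum, in gas-phase electronic energy. The step passes over a 12.4 kcal/mol barrier. The start is one located arrangement of the partners, in one conformer, which need not be the lowest. The end lies 4.0 kcal/mol below the start. Only this one step of the cycle was computed.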